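State, for the step `C[C:1](Cl)=[C:5]=O.CC(C)[CH:8]=[C:9]=O>>CC(C)[C@H:8]1[C:5](=O)[C@@:1](C)(Cl)[C:9]1=O`, which bonds change, where the transition state lies, in which sequence the bonds move and how high the barrier is.

C1 carries a methyl group and a chlorine and is double-bonded to C5, which carries an oxygen. C8 carries a hydrogen and an isopropyl group and is double-bonded to C9, which carries the other oxygen. C1 and C5 belong to one ketene, and C8 and C9 belong to the other. The step drawn here, read from left to right, is a [2+2] cycloaddition of two ketenes to a cyclobutane-1,3-dione. Two bonds form, C1-C9 and C5-C8. C1-C5 and C8-C9 each drop to a single bond. The drawn product holds a ring of four carbon atoms. In that product C1 keeps its methyl group and its chlorine, C8 keeps its hydrogen and its isopropyl group, and C5 and C9 are the two carbonyl carbons.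

From the structures one would expect the two new bonds to differ. The forecaster reasoned that the terminal carbon of a ketene was the electron-rich end and the central carbon the electron-poor end. It expected the isopropyl group to push electron density onto C8. It also expected the chlorine on C1 to drain its ketene and make C5 the stronger electrophilic site. The forecaster concluded that C5-C8 would develop first and that C1-C9 would lag behind. The forecaster argued that C5-C8 would be largely made before C1-C9 started to close, so the path should run in two stages through a single transition state. That transition state was expected to be central. The forecaster judged that two ketenes would need a real push to join, and it guessed a value for the barrier.

The answer now goes along the path, and two conventions apply from here on. Barriers are counted from the complex of the two partners; unless something else is named they are given in electronic energy, in the gas phase, at B3LYP-D3(BJ)/def2-SVP. Bond orders are Wiberg bond orders in the IAO basis and charges are IAO charges.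

The quantities to watch are the two new contacts, C1-C9 and C5-C8, each with its distance and its bond order. In the calculation, at 2% of the stretch of the path in which the bonds change the electronic energy at B3LYP-D3(BJ)/def2-SVP in the gas phase is 10.8 kcal/mol above the complex of the two partners, with C1-C9 at 2.44 Å (bond order 0.09), C5-C8 at 2.89 Å (0.01).

The same two contacts are the thing to look at next, this time at the top of the climb. Where does the transition state lie? The transition state lies at 27% of the stretch of the path in which the bonds change. At 27% of the stretch of the path in which the bonds change the electronic energy at B3LYP-D3(BJ)/def2-SVP in the gas phase is 19.7 kcal/mol above the complex of the two partners, with C1-C9 at 1.91 Å (bond order 0.46), C5-C8 at 2.64 Å (0.14). At 27% of that stretch the path is not yet at its end: the energy there lies 51.0 kcal/mol above the minimum at the product end of the path. The step has a reaction energy of -31.3 kcal/mol in electronic energy between the minima at the two ends of the path at B3LYP-D3(BJ)/def2-SVP in the gas phase.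

How high is the top of the climb? The climb comes out as a 19.7 kcal/mol barrier in electronic energy above the complex of the two partners at B3LYP-D3(BJ)/def2-SVP in the gas phase. Beside it stands a 22.9 kcal/mol barrier in electronic energy above the complex of the two partners at ωB97M-V/def2-TZVP//B3LYP-D3(BJ)/def2-SVP in the gas phase. On the height, the blind forecast of 24.0 kcal/mol for the barrier in electronic energy above the complex of the two partners at B3LYP-D3(BJ)/def2-SVP in the gas phase came out 4.3 kcal/mol too high. Now the position of the saddle point. The blind forecast that the transition state would be central does not hold: judged by how far the bond changes have come, the transition state is early.

Which of the two new bonds moves first? C1-C9 is further along than C5-C8 at the transition state. C1-C9 is half changed at 26% of the stretch of the path in which the bonds change. C5-C8 is half changed at 54% of that stretch. The blind forecast that C5-C8 would change before C1-C9 along the path does not hold: along the path C1-C9 changes before C5-C8.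

And the shape of the path? The forecast that the path would run in two stages does not hold: along the path the bonds change in one stage.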